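Which bonds change in this step, and what barrier does it have in each of the two calculations?

Start with the groups on the reacting atoms in the reaction as drawn: `N#CC[C:2]#[N+:9][CH-:1][C:7]1=[C:3]([CH3:6])CCC1>>N#CC/[CH:2]=[N:9]/[CH:1]=[C:7]1/CCC[C:3]1=[CH2:6]`.

The step drawn here, read from left to right, is a [1,6] shift of hydrogen from a methyl group, cis to the dipole on the far carbon of the vinyl group, to the nitrile carbon of a C-vinyl nitrile ylide, giving a 2-azatriene.

The reactant has no net charge but carries two formal charges: plus on N9 and minus on C1. C1 bears one hydrogen and is bonded to N9 and to C7. The carbocycle is a five-membered ring. C7 and C3 both belong to that ring and are joined by a double bond. C3 carries the methyl carbon C6, and H6 is one of the hydrogens of that methyl group. At the far end of the dipole, C2 is triple-bonded to N9 and carries a cyanomethyl group.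

In the step, H6-C6 breaks, H6-C2 forms and C3-C7 drops to a single bond. The product has no formal charges. New in it are two double bonds outside the ring, C6-C3 with its methylene end and C7-C1, while C2 now bears the former H6 and a double bond to N9.

Electronic energies in the gas phase, barriers from the reactant at its lowest located minimum; both levels on geometries from B3LYP-D3(BJ)/def2-SVP.

This step's barrier is 18.5 kcal/mol at B3LYP/def2-SVP and 17.0 kcal/mol at B3LYP-D3(BJ)/def2-SVP: it moves by -1.5 kcal/mol.

In its class the 166 steps computed alike have a median move of -1.9 kcal/mol; eight of ten of those steps lie between -3.2 kcal/mol and -0.7 kcal/mol: this step lies inside that span.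

The class's median added to the barrier at B3LYP/def2-SVP estimates the barrier at B3LYP-D3(BJ)/def2-SVP for a next step computed alike, 1.3 kcal/mol being the allowance: eight of ten or more of the steps counted came within the allowance.

Left as they are, this step's two barriers are 1.5 kcal/mol apart; adding the median gives 16.6 kcal/mol and leaves 0.4 kcal/mol: within the allowance.

The 166 steps counted do not include this step.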